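`C[C:6](CC(F)F)=[O+:3][BH3-:9]`

H9-C6 has to be made and B9-H9 has to be broken, and both bonds can be read off this one drawing: `C[C:6](CC(F)F)=[O+:3][BH3-:9]>>C[C@H:6](CC(F)F)[O:3][BH2:9]`. As drawn, from left to right, this step is a hydride shift from boron to carbon in the Lewis adduct of a borane and a carbonyl compound.

Left side, atom by atom. C6 is the carbonyl carbon and has three neighbours: O3 through a double bond, a methyl group, and a methylene group that leads on to a carbon bearing two fluorines and one hydrogen. O3 has B9 as its second neighbour and is drawn with a positive formal charge. B9 is drawn with a negative formal charge and carries three hydrogens. H9 is one of those three, and the other two stay on boron through the step. The two formal charges cancel, so the adduct is neutral overall.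

Counting along the drawn connections, H9 and C6 are three bonds apart: H9 to B9, B9 to O3, O3 to C6. So the hydrogen reaches a carbon that is not a direct neighbour of boron. As H9-C6 forms and B9-H9 breaks, C6-O3 drops to a single bond. B9-O3 is drawn as a single line on both sides, so the drawing gives it no change. The methyl group and the fluorinated chain keep all their bonds as drawn.

New on the right side: C6 bears the former H9, and its four different substituents make it a stereocentre, drawn with a defined configuration. B9 now bears two hydrogens, and neither O3 nor B9 carries a formal charge.

Both barriers are electronic energies in the gas phase, counted from the reactant at its lowest located minimum, on geometries from B3LYP-D3(BJ)/def2-SVP. The barrier of this step: 17.2 kcal/mol at B3LYP-D3(BJ)/def2-SVP; 16.0 kcal/mol at B3LYP-D3(BJ)/def2-TZVP; the move, -1.2 kcal/mol. Eight of ten of the 151 steps of its class computed alike show a move between -1.3 kcal/mol and -0.3 kcal/mol, with a median of -0.8 kcal/mol: this step lies inside that span. In eight of ten or more of these steps the class's median, added to the barrier at B3LYP-D3(BJ)/def2-SVP, gave the barrier at B3LYP-D3(BJ)/def2-TZVP to within 0.5 kcal/mol: on a next step of the class computed alike allow for that much. For this step the sum is 16.4 kcal/mol and the barrier at B3LYP-D3(BJ)/def2-TZVP 16.0 kcal/mol: 0.4 kcal/mol apart, within the allowance; without the median added the miss is 1.2 kcal/mol; this step is itself among the 151 steps counted.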